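What could a forecaster see of this step before any calculation? The drawn structures and the bonds marked as changing, and not one energy or distance. The reaction as drawn is `CO[C@@H]1[C@@H](C#N)[C@@H:7]2[CH:4]=[CH:2][C@H:5]1[C:9](=O)[O:3]2>>O=[C:9]=[O:3].CO[C@@H]1[C@@H](C#N)[CH:7]=[CH:4][CH:2]=[CH:5]1`. The step drawn here, read from left to right, is a retro-Diels-Alder loss of carbon dioxide from the bicyclic adduct of a 2-pyrone and an alkene.

Start with what the drawing settles. The reactant `CO[C@@H]1[C@@H](C#N)[C@@H:7]2[CH:4]=[CH:2][C@H:5]1[C:9](=O)[O:3]2` holds a six-membered carbon ring made of C5, C2, C4, C7 and the two carbons that bear the methoxy group and the cyano group. The methoxy-bearing carbon is joined to C5, and the cyano-bearing carbon is joined to C7. The one double bond of that ring lies between C2 and C4. Across the ring runs a bridge of two atoms: C9 carries a carbonyl oxygen and binds C5, while O3 binds C9 and C7. Two bonds break, C5-C9 and C7-O3, and the bridge leaves as `O=C=O`. What stays behind is the diene `CO[C@H]1[CH:5]=[CH:2][CH:4]=[CH:7][C@@H]1C#N`. In it C5-C2 rises to a double bond, C4-C7 rises to a double bond, and C2-C4 drops to a single bond, while in the departing bridge O3-C9 rises to a double bond.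

The drawing leaves three things open: how high the barrier stands, how long the two breaking bonds are at the saddle point, and where on the path that saddle point lies. Each of these needs a number, and none can be read off a picture.

The forecaster thought of the two breaking bonds as unequal. The forecaster reasoned that C7-O3 was the weaker and more polar bond, and that O3 could carry negative charge as it departed. C5-C9 would be the stiffer bond and should break more reluctantly. The forecaster expected both bonds to be stretched at the saddle point, with C7-O3 stretched somewhat beyond C5-C9. The forecaster reasoned that the barrier would arise because two bonds had to be stretched before the stable small molecule and the diene conjugation paid anything back. The step should release energy, though not dramatically, and that should place the transition state near the middle of the path.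

What has to be known now? Energies come first. What follows is electronic energy at ωB97M-V/def2-TZVP on geometries from B3LYP-D3(BJ)/def2-SVP in the gas phase, with each barrier counted from the reactant at its lowest located minimum, wherever nothing else is named. How far apart do the two sides lie? The calculation gives a -2.3 kcal/mol reaction energy at ωB97M-V/def2-TZVP//B3LYP-D3(BJ)/def2-SVP in the gas phase, in electronic energy, between the separate, relaxed molecules of the two sides. That still says nothing of the crossing between them, and the height of the crossing is the number needed next. The climb comes out as a barrier of 40.2 kcal/mol at ωB97M-V/def2-TZVP//B3LYP-D3(BJ)/def2-SVP in the gas phase, in electronic energy, above the reactant at its lowest located minimum. The blind forecast of 30.0 kcal/mol for the barrier in electronic energy above the reactant at its lowest located minimum at ωB97M-V/def2-TZVP//B3LYP-D3(BJ)/def2-SVP in the gas phase came out 10.2 kcal/mol too low.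

Is there a single saddle point to speak of? The optimised structure has a single imaginary frequency of 525i cm-1. Which bonds move in that mode? Of the stretching of the two breaking bonds in the imaginary mode, C5-C9 makes up 62%.

A share of motion is still no geometry, so the lengths have to be asked for one bond at a time. For the carbon-carbon bond the path runs from C5-C9 at 1.53 Å at the reactant end of the path to C5-C9 at 1.80 Å at the transition state. The forecast of 2.12 Å for C5-C9 came out 0.32 Å too long. The carbon-oxygen bond needs the same two numbers. Its computed path runs from C7-O3 at 1.44 Å at the reactant end of the path to C7-O3 at 2.17 Å at the transition state. The forecast of 2.22 Å for C7-O3 came out 0.05 Å too long, which counts as a hit.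

Length is one thing and bonding another, so what remains between the atoms at that point? The charges are IAO charges and the bond orders are of Wiberg's kind, in the IAO basis, at B3LYP-D3(BJ)/def2-SVP. The saddle point keeps a bond order of 0.58 for C5-C9 at the transition state beside a bond order of 0.27 for C7-O3. The ring carries a bond order of 1.27 for C5-C2, a bond order of 1.44 for C4-C7 and a bond order of 1.44 for C2-C4. The departing bridge carries a bond order of 1.51 for O3-C9.

How far has each breaking bond come? C5-C9 stands at 38% of its change in bond order, while C7-O3 stands at 70% of its change in bond order. In what sequence do they move? Along the path C7-O3 changes before C5-C9, and along the path the bonds change in one stage. Where, then, does the saddle point lie? The two breaking bonds have made 54% of their change in bond order on average at the transition state. The blind forecast that the transition state would be central holds: the saddle point is central.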